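`CC[N+:7](=[CH2:2])[O-:3].C/[CH:8]=[CH:5]/C>>CC[N:7]1[CH2:2][C@@H:8](C)[C@H:5](C)[O:3]1`

`CC[N+:7](=[CH2:2])[O-:3].CO/[CH:5]=[CH:8]/C>>CC[N:7]1[CH2:2][C@@H:8](C)[C@H:5](OC)[O:3]1`

As drawn, from left to right, either reaction is a 1,3-dipolar cycloaddition of a nitrone to an alkene.

One group separates the two drawings: C5 carries a methyl group in the methyl member and a methoxy group in the methoxy member, attached through the methoxy oxygen. The nitrone is common to both reactions. Its N7 bears an ethyl group and a formal positive charge, is double-bonded to the methylene carbon C2, and is single-bonded to O3, which bears the formal negative charge. The alkene partner has its double bond between C8 and C5, with a methyl group on C8 and the varied group on C5. For both members, C2-C8 forms and O3-C5 forms, while C2-N7 and C8-C5 each drop to a single bond. The varied group sits directly on a reacting atom: C5 is the alkene carbon that takes the new bond to O3, and its neighbour C8 takes the new bond to C2. Each product is a neutral five-membered ring running O3, N7, C2, C8, C5 and back to O3, with the ethyl group on N7 and a methyl group on C8. In the methoxy member's product, C5 carries two oxygens, the ring's O3 and the methoxy oxygen.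

Both members' barriers are counted from the separated molecules; one set of geometries, from B3LYP-D3(BJ)/def2-SVP, serves both levels; every barrier below is an electronic energy in the gas phase; no lower barrier is named where the two lie within 1.0 kcal/mol. Where a member can go endo or exo, its exo transition state is the one taken; the endo paths are not compared here. Endo and exo go by the alkene's methyl group here, and not by the group that is varied. The barriers at B3LYP/def2-SVP are 19.1 kcal/mol for the methyl member and 16.1 kcal/mol for the methoxy member; the gap is 3.0 kcal/mol, and the lower barrier is the methoxy member's. At B3LYP-D3(BJ)/def2-SVP, the methyl member has a barrier of 11.3 kcal/mol and the methoxy member one of 7.9 kcal/mol: the two lie 3.4 kcal/mol apart, and the methoxy member has the lower barrier. The barriers move by -7.8 kcal/mol for the methyl member and by -8.2 kcal/mol for the methoxy member between B3LYP/def2-SVP and B3LYP-D3(BJ)/def2-SVP; the gap between the two, counted as the methoxy member's barrier less the methyl member's, changes from -3.0 kcal/mol to -3.4 kcal/mol, by 0.4 kcal/mol. Over 211 counted pairs, made of 286 reactions of this class, the median size of a barrier's move is 8.6 kcal/mol, that of a gap's move 0.5 kcal/mol; 1.0 kcal/mol or less is the move of eight gaps in ten; the order that is called at B3LYP/def2-SVP, in 134 pairs, stands at B3LYP-D3(BJ)/def2-SVP in 121, is turned round in none and is too close to call in 13; this pair is one of those counted. When a further pair of the class is taken up, take the gap at B3LYP/def2-SVP as the estimate of the gap at B3LYP-D3(BJ)/def2-SVP, usually to within 1.0 kcal/mol; a barrier by itself moves by 8.6 kcal/mol in the median, at least twice as far as a gap (0.5 kcal/mol); how true either level is lies outside these numbers. The gap of this pair moves by 0.4 kcal/mol, which lies within the 1.0 kcal/mol that covers eight cases of ten; the order of the two holds, with the methoxy member the lower at B3LYP/def2-SVP as at B3LYP-D3(BJ)/def2-SVP.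

How often such an estimate holds was counted on some computed cases of the class; for further cases it may hold less often.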